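Student: What happens in this step, and how does its barrier differ from one level of theory to another?

Start with the structure of the reactant, `C[C:3](O)([OH:8])[C:7](C)(C)[C:4]#N`. C3 carries a methyl group and two hydroxyl groups, one of which holds O8. Its neighbour C7 carries two methyl groups and the cyano group, whose carbon is C4. So O8 and C4 sit on adjacent carbons, joined through C3 and C7.

Now look at the products, `C[C:3](O)=[C:7](C)C` and `N#[C:4][OH:8]`. The hydroxyl oxygen has ended up on the cyano carbon, which means that O8-C4 forms. The cyano group leaves its old carbon, and C7-C4 breaks. The oxygen leaves its old carbon as well, and C3-O8 breaks. What remains between the two carbons is drawn as an alkene, and C3-C7 rises to a double bond. At the saddle point the reacting atoms C3, O8, C4 and C7 form a ring of four atoms.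

The saddle point and the minima on both sides of it were optimised at B3LYP-D3(BJ)/def2-SVP, and the other levels are single points on those geometries. Two questions are open. What does the dispersion term do to the height of this barrier? What does going to the other functional with the other basis set do to it?

Before any energy, the convention: energies are given in electronic energy at B3LYP-D3(BJ)/def2-SVP in the gas phase, unless something else is named, and a barrier is counted from the minimum at the reactant end of the path.

Take the shifts one by one, beginning with the dispersion term: at B3LYP-D3(BJ)/def2-SVP, in electronic energy, the D3(BJ) dispersion term moves the barrier, counted from the minimum at the reactant end of the path, by 0.2 kcal/mol, which counts as about the same.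

Next comes the change of level: in electronic energy in the gas phase, the change from B3LYP-D3(BJ)/def2-SVP to M06-2X/def2-TZVP//B3LYP-D3(BJ)/def2-SVP raises the barrier, counted from the minimum at the reactant end of the path, by 9.2 kcal/mol.

With the shifts told, here are the barriers themselves in the same order: on the geometries optimised at B3LYP-D3(BJ)/def2-SVP, the saddle point's and those of the minima on both sides, the barrier in electronic energy above the minimum at the reactant end of the path in the gas phase comes to 70.6 kcal/mol at B3LYP-D3(BJ)/def2-SVP, 70.3 kcal/mol at B3LYP/def2-SVP and 79.8 kcal/mol at M06-2X/def2-TZVP.

The step also has an energy balance between its two ends. At the geometry's own level the calculation finds a reaction energy in electronic energy between the minima at the two ends of the path at B3LYP-D3(BJ)/def2-SVP in the gas phase that comes to 21.0 kcal/mol.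

With the dispersion term left out there is a reaction energy in electronic energy between the minima at the two ends of the path at B3LYP/def2-SVP//B3LYP-D3(BJ)/def2-SVP in the gas phase that comes to 18.9 kcal/mol.

The third level yields a reaction energy in electronic energy between the minima at the two ends of the path at M06-2X/def2-TZVP//B3LYP-D3(BJ)/def2-SVP in the gas phase that comes to 26.8 kcal/mol.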